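Note to self, groups first, as drawn in `C=C[C:7]#[N+:5][O-:3].C/[CH:4]=[N:9]/c1ccc(Cl)cc1>>C=C[C:7]1=[N:5][O:3][C@H:4](C)[N:9]1c1ccc(Cl)cc1`: C7 carries a vinyl group, C4 carries a methyl group and one hydrogen, and N9 carries a para-chlorophenyl ring. The step drawn here, read from left to right, is a 1,3-dipolar cycloaddition of a nitrile oxide to an imine.

On the left, `C=C[C:7]#[N+:5][O-:3]` is the nitrile oxide: a three-atom chain of C7, N5 and O3, with C7-N5 drawn as a triple bond, a formal plus charge on N5 and a formal minus charge on O3. Its partner `C/[CH:4]=[N:9]/c1ccc(Cl)cc1` is the imine, with N9-C4 drawn as a double bond, C4 as the imine carbon and N9 as the imine nitrogen. The drawing puts the methyl group and the aryl ring on opposite sides of that double bond.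

On the right stands one neutral molecule, `C=C[C:7]1=[N:5][O:3][C@H:4](C)[N:9]1c1ccc(Cl)cc1`. Its five-membered ring runs C7, N5, O3, C4, N9 and back to C7, and holds two carbons, two nitrogens and one oxygen. Two bonds are new: C7-N9 forms, joining the carbon end of the chain to the imine nitrogen, and O3-C4 forms, joining the oxygen end to the imine carbon. N9-C4 drops to a single bond. C7-N5 is drawn as a double bond on this side, the one double bond inside the ring. The formal charges on N5 and O3 are gone. N9 ends up bonded to three carbons: C7, C4 and the aryl ring carbon. C4 now bears four different groups, namely O3, N9, methyl and hydrogen, and is drawn as a stereocentre with one defined configuration.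

A reaction energy is the difference between the separate, relaxed molecules of the two sides; the two levels differ in how the energy is computed, not in the structures: the geometries are those of B3LYP-D3(BJ)/def2-SVP; electronic energies in the gas phase are used throughout.

The reaction energy of this step is -38.8 kcal/mol at B3LYP-D3(BJ)/def2-SVP, -33.6 kcal/mol at B3LYP-D3(BJ)/def2-TZVP: a shift of +5.2 kcal/mol.

Among the 74 steps counted for this class, the shift has its median at +5.4 kcal/mol; +4.2 kcal/mol to +6.8 kcal/mol holds eight of ten; this step is among those counted and lies inside that span.

For a further step of this class, the estimate of the reaction energy at B3LYP-D3(BJ)/def2-TZVP is the value at B3LYP-D3(BJ)/def2-SVP plus 5.4 kcal/mol, give or take 1.4 kcal/mol (how far that span reaches from its median); it is the shift's spread that the margin measures: how near either level comes to the true value is another matter.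

For this step the rule yields -38.8 kcal/mol plus 5.4 kcal/mol, that is -33.4 kcal/mol, against -33.6 kcal/mol at B3LYP-D3(BJ)/def2-TZVP; the two values lie 0.2 kcal/mol apart, inside the margin. B3LYP-D3(BJ)/def2-TZVP puts this step's reaction energy too high: on the same geometries ωB97M-V/def2-TZVP gives -44.2 kcal/mol.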